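Bonds to make in `O=[N+]([O-])c1cccc([C:6]#[N+:3][O-:2])c1.COC(=O)[C:8]#[C:4]C(F)(F)F>>COC(=O)[c:8]1[o:2][n:3][c:6](-c2cccc([N+](=O)[O-])c2)[c:4]1C(F)(F)F`: C6-C4 and O2-C8, and as drawn no atom has to leave its partner.

As drawn, from left to right, this step is a 1,3-dipolar cycloaddition of a nitrile oxide to an alkyne.

Notes on the partners. The nitrile oxide is a benzene ring with a nitro group on one carbon and, meta to it, a three-atom chain. C6 is bonded to the ring carbon and triple-bonded to N3, and N3 is singly bonded to O2. The formal charges on that chain are plus on N3 and minus on O2. In the alkyne, C8 and C4 are the two triple-bonded carbons, and neither carries a hydrogen. C8 bears a methyl ester through its carbonyl carbon, and C4 bears a trifluoromethyl group.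

The pairing of the ends is what to remember here. C6, the carbon with the nitrophenyl ring, joins C4, the carbon with the trifluoromethyl group. O2 joins C8, the carbon with the ester. The crossed pairing, C6 with C8 and O2 with C4, is a different product and is not the one drawn. C6-N3 drops to a double bond, and C4-C8 drops to a double bond as well. The product is a neutral five-membered ring made of O2, N3, C6, C4 and C8, with the formal charges gone from N3 and O2.

No structure was relaxed in a solvent model: each such model acts on the gas-phase geometries as they are; barriers are heights above the separated molecules; the barriers told here are electronic energies, all at B3LYP-D3(BJ)/def2-SVP.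

This step has a barrier of 5.5 kcal/mol in the gas phase and one of 6.7 kcal/mol in a conductor-like polarizable continuum model of acetonitrile: a change of +1.2 kcal/mol.

Across the 285 steps counted in this class, the barrier shifts by a median of +2.0 kcal/mol, in eight of ten steps by +1.1 kcal/mol to +2.9 kcal/mol; this step belongs to those counted and lies within that span.

Where a further step of this class comes in, the barrier in the conductor-like model of acetonitrile is estimated as the one in the gas phase plus 2.0 kcal/mol, the margin being 0.9 kcal/mol, the span's greatest distance from the median; such a margin leaves the continuum model's own error aside.

Carried out on this step, the rule gives 5.5 kcal/mol plus 2.0 kcal/mol, that is 7.5 kcal/mol, beside 6.7 kcal/mol computed in the conductor-like model of acetonitrile; the two lie 0.8 kcal/mol apart, inside the margin; had nothing been added, 1.2 kcal/mol would lie between the two.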